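The reacting atoms and the groups they carry can be read off the reaction as drawn: `C[C:2]#[N+:7][O-:1].C[C:9](C)=[N:4]C(F)(F)F>>C[C:2]1=[N:7][O:1][C:9](C)(C)[N:4]1C(F)(F)F`. As drawn, from left to right, this step is a 1,3-dipolar cycloaddition of a nitrile oxide to an imine. In the nitrile oxide `C[C:2]#[N+:7][O-:1]`, a methyl group sits on C2, and C2 is joined by a triple bond to N7, which carries a formal positive charge; N7 is bonded to O1, which carries a formal negative charge. In the imine `C[C:9](C)=[N:4]C(F)(F)F`, C9 bears two methyl groups and is joined by a double bond to N4, and N4 bears a trifluoromethyl group. Two bonds form: C2-N4 joins the carbon end of the nitrile oxide to the imine nitrogen, and O1-C9 joins the oxygen end of the nitrile oxide to the imine carbon. C2-N7 drops to a double bond, and N4-C9 drops to a single bond. The product `C[C:2]1=[N:7][O:1][C:9](C)(C)[N:4]1C(F)(F)F` is a five-membered ring of C2, N7, O1, C9 and N4; N7 and O1 carry no formal charge in it. Barriers are told in electronic energy, at B3LYP-D3(BJ)/def2-SVP; barriers are heights above the separated molecules; the geometries are those optimised in the gas phase, and a solvent model enters by single-point energies on them. From the gas phase to a conductor-like polarizable continuum model of toluene this step's barrier goes from 5.5 kcal/mol to 7.7 kcal/mol; that makes a shift of +2.2 kcal/mol. Across the 73 steps counted in this class, the median shift of the barrier is +1.1 kcal/mol; eight of ten lie between +0.4 kcal/mol and +1.7 kcal/mol; this step is one of the counted; it lies above that span. When a further step of the class is taken up, to get the barrier in the conductor-like model of toluene, add 1.1 kcal/mol to the one in the gas phase; the margin that goes with the estimate is 0.7 kcal/mol (so far does the span reach from its median); such a margin leaves the continuum model's own error aside; more than half of the median shift is margin here (0.7 kcal/mol of 1.1 kcal/mol): the direction carries to a further step, the size much less so. Taking this step as the case, 5.5 kcal/mol plus 1.1 kcal/mol is 6.6 kcal/mol; in the conductor-like model of toluene the calculation finds 7.7 kcal/mol, so that 1.1 kcal/mol lies between the two, outside the margin; without the 1.1 kcal/mol of the rule the gap is 2.2 kcal/mol.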